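Look at the reactant with me, `[H]/[N:9]=[C:7](\N)[CH:1]1C(=C)[CH:5]1[OH:3]`. You see a ring of three carbons. C5 carries the hydroxyl group, oxygen O3 with its hydrogen H3. C1 carries the amidine carbon C7, which is drawn with a double bond to N9 and a single bond to an amino group. The remaining ring carbon bears an exocyclic methylene group. Now the product, `C=C([CH:5]=[O:3])[CH:1]=[C:7](N)[NH2:9]`. The small ring is gone. C5 is an aldehyde carbon, C1 is doubly bonded to C7, and N9 has become an amino nitrogen that holds the former H3.

Which bonds must change? N9-H3 forms. O3-H3 breaks, and so does the ring bond C5-C1. In the drawn structures C5-O3 rises to a double bond, C7-C1 rises to a double bond, and C7-N9 drops to a single bond. Trace the atoms H3, O3, C5, C1, C7 and N9 and you have the ring of six atoms that the reacting atoms form at the transition state.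

What would you say from the structures alone? A forecaster who saw no number tried it. The forecaster reasoned that opening the small ring and gaining a conjugated chain should make this step easier than an ordinary fragmentation of its type. It reasoned that the imine nitrogen should accept a hydrogen readily. The forecaster expected the ring opening and the hydrogen shift to run as one continuous stage through a single transition state. The forecaster thought the step would be strongly downhill, so the transition state should lie early. For the hydrogen, it expected O3-H3 to stretch ahead of the making of N9-H3. The forecaster pictured the growing carbonyl pushing the hydrogen off, and it thought the nitrogen would take it up only afterwards.

Now walk along the path. Two conventions come before any number: what follows is electronic energy at B3LYP-D3(BJ)/def2-SVP in the gas phase wherever nothing else is named, with each barrier counted from the minimum at the reactant end of the path, and charges are IAO charges and bond orders are Wiberg bond orders in the IAO basis.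

Where do the atoms stand at the reactant end? Watch H3 between its two neighbours and keep an eye on the ring bond: 1% into the stretch of the path in which the bonds change, the electronic energy at B3LYP-D3(BJ)/def2-SVP in the gas phase stands at 1.5 kcal/mol above the minimum at the reactant end of the path; N9-H3 is 1.66 Å long (bond order 0.18), O3-H3 is 1.00 Å long (0.70), C5-C1 is 1.62 Å long (0.83).

How does the path continue from there? The blind forecast that the path would run in one stage holds: the path has a single stage.

Where along it does the top lie? In the calculation, the transition state comes at 38% of the stretch of the path in which the bonds change. The blind forecast that the transition state would be early holds: judged by how far the bond changes have come, the transition state is early.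

How high is that top? The climb comes out as a barrier of 7.4 kcal/mol in electronic energy above the minimum at the reactant end of the path at B3LYP-D3(BJ)/def2-SVP in the gas phase. A single-point energy on the same geometries yields a barrier of 10.0 kcal/mol in electronic energy above the minimum at the reactant end of the path at ωB97M-V/def2-TZVP//B3LYP-D3(BJ)/def2-SVP in the gas phase. As for the height, the blind forecast of 23.0 kcal/mol for the barrier in electronic energy above the minimum at the reactant end of the path at B3LYP-D3(BJ)/def2-SVP in the gas phase lies 15.6 kcal/mol over the calculated value.

Now the hydrogen itself, passing from oxygen to nitrogen. The computed path says that O3-H3 reaches half of its change at 40% of the stretch of the path in which the bonds change, and that N9-H3 reaches half of its change at 40% of that stretch. On the sequence of these two bonds, the blind forecast that O3-H3 would change before N9-H3 along the path does not hold: along the path O3-H3 and N9-H3 change together.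

And the ring bond? For it, C5-C1 reaches half of its change at 47% of the stretch of the path in which the bonds change.

Finally, go to the product end and look once more at the same three distances, with H3 now on its new partner: 99% into the stretch of the path in which the bonds change, the electronic energy at B3LYP-D3(BJ)/def2-SVP in the gas phase stands at 11.6 kcal/mol below the minimum at the reactant end of the path; N9-H3 is 1.02 Å long (bond order 0.82), O3-H3 is 1.77 Å long (0.08), C5-C1 is 2.26 Å long (0.14).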